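The groups on and next to the reacting atoms can be read off the reaction as drawn: `CCOC(=O)[N-:2]/[N+:1](C)=[N:6]/C.CC(=O)[C:4]#[CH:3]>>CCOC(=O)[N:2]1[N:1](C)[N:6](C)[C:4](C(C)=O)=[CH:3]1`. As drawn, from left to right, this step is a 1,3-dipolar cycloaddition of an azimine to an alkyne. The azimine is an open chain of three nitrogen atoms, N2, N1 and N6. Its end atom N2 bears an ethoxycarbonyl group and the formal negative charge. The central atom N1 bears a methyl group and the formal positive charge. The other end atom, N6, bears a methyl group and is drawn with a double bond to N1. The alkyne is a ketone as well: C4 bears an acetyl group, and C3 is the terminal carbon, with one hydrogen on it. The product is a single neutral molecule built on a five-membered ring of three nitrogen atoms and two carbon atoms. N6-C4 is a new bond, joining the methyl-bearing end of the nitrogen chain to the acetyl-bearing carbon. N2-C3 is the other new bond, joining the ethoxycarbonyl-bearing end of the chain to the terminal carbon. N6-N1 drops to a single bond. C4-C3, a triple bond in the alkyne, is drawn as a double bond in the ring. No pair of atoms bonded on the reactant side has lost its bond on the product side. The formal charges on N2 and N1 are gone from the drawing of the product. Energies, geometries and harmonic frequencies alike come from B3LYP-D3(BJ)/def2-SVP, gas phase; the class is one in which two molecules become one; both reaction energies are taken between the separate, relaxed molecules of the two sides, the reactant side's energy being taken off the product side's. The correction of this step is +4.4 kcal/mol: its reaction energy is -71.7 kcal/mol in electronic energy and -67.3 kcal/mol with zero-point energy. Every vibration keeps some energy even at absolute zero, its zero-point energy; two molecules end as one, so free motion has turned into further vibrations, and the product side holds more zero-point energy. Over 22,029 computed steps of every class in which two molecules become one (up to 28 non-hydrogen atoms), +4.5 kcal/mol is the median correction, and from +3.4 kcal/mol to +5.6 kcal/mol lie four in five; where no class is known, add 4.5 kcal/mol to the electronic reaction energy and keep a margin of 1.1 kcal/mol. That margin comes from the classes counted, most of them cycloadditions, and holds less often outside them. Counting this class alone, 413 steps give a median correction of +4.1 kcal/mol, four in five between +3.6 kcal/mol and +4.5 kcal/mol; this step lies inside that range. The reaction energy with zero-point energy of a further step of this class is estimated by its electronic reaction energy plus 4.1 kcal/mol, the margin being 0.5 kcal/mol, that range's farthest reach from its median; both margins are on the correction between the two kinds of energy, neither on the level's own error. On this step, by the count of molecules alone, -71.7 kcal/mol plus 4.5 kcal/mol gives -67.2 kcal/mol, 0.1 kcal/mol from the computed -67.3 kcal/mol: inside the count's margin of 1.1 kcal/mol. The class's rule on this step: -71.7 kcal/mol plus 4.1 kcal/mol gives -67.6 kcal/mol, 0.3 kcal/mol from the computed -67.3 kcal/mol, inside the class's margin of 0.5 kcal/mol; the nearer estimate is the coarser one. On the same geometries the more reliable ωB97M-V/def2-TZVP gives this step an electronic reaction energy of -68.9 kcal/mol.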